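The step under discussion is drawn as `COC(=O)[N:8]=[N+:3]=[N-:4].C/[CH:6]=[CH:7]\C1OCCO1>>COC(=O)[N:8]1[N:3]=[N:4][C@@H:6](C)[C@H:7]1C1OCCO1`. In `COC(=O)[N:8]=[N+:3]=[N-:4]` the three nitrogen atoms form a chain running N8, N3, N4. N8 is bonded directly to the carbonyl carbon of a methyl ester group, N3 carries a formal positive charge and the terminal N4 a formal negative charge. In `C/[CH:6]=[CH:7]\C1OCCO1` the double bond joins C6 and C7. C6 bears a methyl group, and C7 bears a five-membered ring with two oxygen atoms, attached through the ring carbon that stands between those oxygens. Each end of the double bond thus has its own substituent, and only one end of the nitrogen chain has one.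

As drawn, from left to right, this step is a 1,3-dipolar cycloaddition of an azide to an alkene.

As drawn, two bonds form, N8-C7 and N4-C6. The product `COC(=O)[N:8]1[N:3]=[N:4][C@@H:6](C)[C@H:7]1C1OCCO1` holds a five-membered ring made of N8, N3, N4, C6 and C7, with the ester group on N8, the methyl group on C6 and the oxygen-bearing ring on C7. N8-N3 drops to a single bond, and C7-C6 drops to a single bond.

The saddle point, where the reacting atoms form a ring of five atoms, and the minima on both sides were optimised at B3LYP-D3(BJ)/def2-SVP. Every other level in this discussion is a single point on those geometries. Here the level is B3LYP-D3(BJ)/def2-SVP in the gas phase, energies are told in electronic energy and a barrier is measured from the separated molecules, save where something else is named.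

Two questions are open for this one saddle point, and neither calls for a verdict among the levels. When the energy is taken at another level on the same structures, which way does the barrier shift, and by how much? And how high is the barrier at each level?

Start with the level whose functional carries the same base name as the geometry's own level. In electronic energy in the gas phase, the change from B3LYP-D3(BJ)/def2-SVP to B3LYP/6-31G(d)//B3LYP-D3(BJ)/def2-SVP raises the barrier, counted from the separated molecules, by 9.0 kcal/mol. The next level has another functional name and another basis set. In electronic energy in the gas phase, the change from B3LYP-D3(BJ)/def2-SVP to PBE0-D3(BJ)/def2-TZVP//B3LYP-D3(BJ)/def2-SVP raises the barrier, counted from the separated molecules, by 6.5 kcal/mol. The last level also differs from the geometry's own in both parts of its name. In electronic energy in the gas phase, the change from B3LYP-D3(BJ)/def2-SVP to ωB97X-D/6-311+G(d,p)//B3LYP-D3(BJ)/def2-SVP raises the barrier, counted from the separated molecules, by 7.9 kcal/mol.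

Now the barriers themselves, with the geometry's own level at the head and the others in the same order. Level after level on the same structures (the saddle point and the minima on both sides, from B3LYP-D3(BJ)/def2-SVP), the barrier in electronic energy above the separated molecules in the gas phase reads 10.8 kcal/mol at B3LYP-D3(BJ)/def2-SVP, 19.8 kcal/mol at B3LYP/6-31G(d), 17.3 kcal/mol at PBE0-D3(BJ)/def2-TZVP and 18.7 kcal/mol at ωB97X-D/6-311+G(d,p).

The other end of the path remains: the energy between the two sides of the reaction as drawn. For the geometry's own level, the calculation arrives at a reaction energy of -33.0 kcal/mol in electronic energy between the separate, relaxed molecules of the two sides at B3LYP-D3(BJ)/def2-SVP in the gas phase. The same two sides give a reaction energy of -25.1 kcal/mol in electronic energy between the separate, relaxed molecules of the two sides at B3LYP/6-31G(d)//B3LYP-D3(BJ)/def2-SVP in the gas phase. Next stands a reaction energy of -32.7 kcal/mol in electronic energy between the separate, relaxed molecules of the two sides at PBE0-D3(BJ)/def2-TZVP//B3LYP-D3(BJ)/def2-SVP in the gas phase. The list closes with a reaction energy of -34.6 kcal/mol in electronic energy between the separate, relaxed molecules of the two sides at ωB97X-D/6-311+G(d,p)//B3LYP-D3(BJ)/def2-SVP in the gas phase.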